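Start with what is drawn. The first partner is a six-membered ring, `[O-:7][N+:2]1=[CH:8]CCCC1`. In it, C8 carries one hydrogen and is double-bonded to N2. N2 bears the formal positive charge and is bonded to O7, which bears the formal negative charge. On its other side, N2 is joined to a ring methylene. The second partner is `C/[CH:4]=[CH:1]\C(F)(F)F`. Its double bond joins C4, which carries the methyl group, to C1, which carries the trifluoromethyl group. With labels on the reacting atoms, the step reads `C1CC[CH:8]=[N+:2]([O-:7])C1.C/[CH:4]=[CH:1]\C(F)(F)F>>C[C@H:4]1[O:7][N:2]2CCCC[C@H:8]2[C@H:1]1C(F)(F)F`. As drawn, from left to right, this step is a 1,3-dipolar cycloaddition of a nitrone to an alkene.

Now I count what has to change. C8 must bond to C1. O7 must bond to C4. Two bonds form, and I commit to those two as the ones to watch. C8-N2 drops to a single bond. C1-C4 drops to a single bond as well. The drawn product is `C[C@H:4]1[O:7][N:2]2CCCC[C@H:8]2[C@H:1]1C(F)(F)F`. I read it atom by atom. N2 is bonded to O7, to C8 and to the ring methylene. O7 leads on to C4, C4 to C1, and C1 back to C8. That closes a new ring of five atoms, and this ring shares C8-N2 with the six-membered ring of the first partner. C8, C1 and C4 each keep one hydrogen and are drawn as stereocentres. The path taken here is the endo one, with methyl as the reference group.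

Two things remain open for me: where the transition state lies and how high it stands. I need my conventions in place. Unless something else is named, an energy here is an electronic energy at B3LYP-D3(BJ)/def2-SVP in the gas phase and a barrier is counted from the complex of the two partners. Bond orders are Wiberg bond orders in the IAO basis.

I walk the path from the reactant end, with my eye on the pair C8 and C1 and the pair O7 and C4. The point at 49% of the stretch of the path in which the bonds change has an electronic energy at B3LYP-D3(BJ)/def2-SVP in the gas phase of 13.6 kcal/mol above the complex of the two partners, with 2.29 Å for C8-C1 (bond order 0.30), 2.00 Å for O7-C4 (0.37).

Where does the transition state lie? 57% of the stretch of the path in which the bonds change lies before the transition state. How far have the forming bonds come there? Early or late is judged here by the bond orders: on average the two forming bonds have come 45% of their way at the transition state (early under 40%, late over 60%), which makes it central; the place on the way, in per cent of the stretch, is a second measure.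

How high is that saddle? The climb comes out as a barrier of 14.2 kcal/mol at B3LYP-D3(BJ)/def2-SVP in the gas phase, in electronic energy, above the complex of the two partners. Beside it stands a barrier of 16.8 kcal/mol at ωB97M-V/def2-TZVP//B3LYP-D3(BJ)/def2-SVP in the gas phase, in electronic energy, above the complex of the two partners. The path runs in one stage.

Now I cross to the other side of the transition state and return to C8 and C1, then O7 and C4. The point at 97% of the stretch of the path in which the bonds change has an electronic energy at B3LYP-D3(BJ)/def2-SVP in the gas phase of 4.9 kcal/mol below the complex of the two partners, with 1.72 Å for C8-C1 (bond order 0.87), 1.49 Å for O7-C4 (0.89). At 97% of that stretch the path is not yet at its end: the energy there lies 10.6 kcal/mol above the minimum at the product end of the path. The step has a -15.5 kcal/mol reaction energy at B3LYP-D3(BJ)/def2-SVP in the gas phase, in electronic energy, between the minima at the two ends of the path.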